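In `C/[CH:7]=[N+:6](/C)[O-:8].CCN(C)[C:2]#[N:4]>>CCN(C)[C:2]1=[N:4][C@@H:7](C)[N:6](C)[O:8]1`, C7 carries a methyl group and one hydrogen, and its neighbour N6 carries a methyl group and the oxygen O8. Formal charges stand on this pair, positive on N6 and negative on O8. In the other molecule, C2 carries an amino nitrogen with one ethyl and one methyl group, while N4 is the terminal atom and bears no substituent. Two bonds form, C7-N4 and O8-C2, so the product contains a ring of five atoms: C2, N4, C7, N6 and O8. C7-N6 drops to a single bond. N4-C2 is drawn triple in the reactant and double in the product, and the amino group stays on C2.

The step drawn here, read from left to right, is a 1,3-dipolar cycloaddition of a nitrone to a nitrile.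

The saddle point of this step, where the reacting atoms form a ring of five atoms, was optimised at B3LYP-D3(BJ)/def2-SVP, as were the minima on both sides. Three further levels enter as single points on those same geometries. How high is the barrier at each of them? What reaction energy does each assign to the step? And how large is the shift of each barrier against the level at which the geometry was found?

For the energies, what follows is electronic energy at B3LYP-D3(BJ)/def2-SVP in the gas phase wherever nothing else is named, with each barrier counted from the separated molecules. On this basis the calculation gives a 6.0 kcal/mol barrier in electronic energy above the separated molecules at B3LYP-D3(BJ)/def2-SVP in the gas phase. The first of the single points returns a 10.7 kcal/mol barrier in electronic energy above the separated molecules at M06-2X/6-311+G(d,p)//B3LYP-D3(BJ)/def2-SVP in the gas phase. The second returns a 4.7 kcal/mol barrier in electronic energy above the separated molecules at PBE0-D3(BJ)/def2-SVP//B3LYP-D3(BJ)/def2-SVP in the gas phase. The third returns an 8.6 kcal/mol barrier in electronic energy above the separated molecules at ωB97X-D/def2-SVP//B3LYP-D3(BJ)/def2-SVP in the gas phase.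

The two ends of the path come next, and here the starting entry is a reaction energy of -35.3 kcal/mol in electronic energy between the separate, relaxed molecules of the two sides at B3LYP-D3(BJ)/def2-SVP in the gas phase. The first single point supplies a reaction energy of -35.0 kcal/mol in electronic energy between the separate, relaxed molecules of the two sides at M06-2X/6-311+G(d,p)//B3LYP-D3(BJ)/def2-SVP in the gas phase. Then comes a reaction energy of -42.9 kcal/mol in electronic energy between the separate, relaxed molecules of the two sides at PBE0-D3(BJ)/def2-SVP//B3LYP-D3(BJ)/def2-SVP in the gas phase. The last entry is a reaction energy of -40.8 kcal/mol in electronic energy between the separate, relaxed molecules of the two sides at ωB97X-D/def2-SVP//B3LYP-D3(BJ)/def2-SVP in the gas phase.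

There remain the shifts of the barrier, taken in the same order. To begin with, in electronic energy in the gas phase, the change from B3LYP-D3(BJ)/def2-SVP to M06-2X/6-311+G(d,p)//B3LYP-D3(BJ)/def2-SVP raises the barrier, counted from the separated molecules, by 4.7 kcal/mol. Next, in electronic energy in the gas phase, the change from B3LYP-D3(BJ)/def2-SVP to PBE0-D3(BJ)/def2-SVP//B3LYP-D3(BJ)/def2-SVP lowers the barrier, counted from the separated molecules, by 1.3 kcal/mol. Finally, in electronic energy in the gas phase, the change from B3LYP-D3(BJ)/def2-SVP to ωB97X-D/def2-SVP//B3LYP-D3(BJ)/def2-SVP raises the barrier, counted from the separated molecules, by 2.6 kcal/mol.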